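The bonds to be made and broken in `FC(F)(F)[C:2]([CH:6]=[CH2:3])=[O:7].C1C[CH:8]=[CH:4]O1>>FC(F)(F)[C:2]1=[CH:6][CH2:3][C@H:4]2OCC[C@H:8]2[O:7]1` can be read off the labels. C3-C4 and O7-C8 are the two bonds that form, and no bond breaks outright. C3-C6, C2-O7 and C4-C8, each double as drawn, drop to single bonds, and C6-C2, single as drawn, rises to a double bond. The first reactant, `[CH2:3]=[CH:6][C:2](=[O:7])C(F)(F)F`, carries the trifluoromethyl group on the carbonyl carbon C2. C2 also bears C6, so an unbranched chain of four atoms, O7, C2, C6 and C3, runs from the carbonyl oxygen to the methylene end. The two ends of that chain, O7 and C3, are the atoms that take up new partners. The second reactant, `[CH:8]1=[CH:4]OCC1`, is a five-membered ring with one oxygen, and C4-C8 is its one double bond. C4 is the alkene carbon bonded to the ring oxygen, and C8 is the alkene carbon bonded to a ring methylene. The labels therefore pair C4, the carbon on oxygen, with the methylene end C3, and they pair C8 with the carbonyl oxygen O7. No hydrogen moves: C3 keeps two, and C6, C4 and C8 keep one each. In the product, `FC(F)(F)[C:2]1=[CH:6][CH2:3][C@H:4]2OCC[C@H:8]2[O:7]1`, the atoms C2, C6, C3, C4, C8 and O7 make up a new six-membered ring with one oxygen. This ring shares C4 and C8 with the five-membered ring, which comes through intact. C4 and C8 each bear one oxygen in the product, and the drawn structure defines the configuration at both. The trifluoromethyl group stays on C2, which is now bonded to the ring oxygen O7 and doubly bonded to C6. At the saddle point the reacting atoms form a ring of six atoms, and the transition state is exo.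

Energies are electronic, at B3LYP-D3(BJ)/def2-SVP; the barrier is counted from the complex of the two partners; each number in a solvent rests on single points at the gas-phase geometries and is set against the gas phase; 0.5 kcal/mol or less counts as about the same. The calculation gives this step a barrier of 22.6 kcal/mol in the gas phase. For acetonitrile, the conductor-like model lowers the barrier by 1.3 kcal/mol; SMD lowers it by 1.7 kcal/mol. For toluene, the conductor-like model lowers the barrier by 0.7 kcal/mol; SMD lowers it by 0.9 kcal/mol. Of the two solvents in the conductor-like model, acetonitrile gives the lower barrier, by 0.6 kcal/mol. Charges are IAO charges. The labelled atoms are the carbonyl carbon C2, its oxygen O7, the alkene carbons C6 and C3 of the side chain, and the ring alkene carbons C4 and C8; at them C3-C4 and O7-C8 form, C6-C2 rises to a double bond, and C3-C6, C2-O7 and C4-C8 drop to single bonds. Signs aside, the labelled atoms bear 0.21 e less charge at the transition state than at the reactant end of the path. Take 100 steps computed alike whose labelled atoms bear over 0.10 e less charge, signs aside, at the transition state: acetonitrile in the conductor-like model lowers the barrier in 31 of them, leaves it about the same in 38 and raises it in 31; this step is among the 31 with the lower barrier; in SMD acetonitrile lowers this step's barrier.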